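In `CC(=O)[CH:5]=[N+:9]=[N-:8].C[C:7](C1CC1)=[CH2:6]>>CC(=O)[C@H:5]1[N:9]=[N:8][CH2:6][C@@:7]1(C)C1CC1`, two bonds have to be made, C5-C7 and N8-C6, and none is broken outright. C5-N9 drops to a single bond, and C7-C6 drops to a single bond. N9-N8 is drawn double on both sides of the arrow, while the formal charges on N9 and N8 are gone from the product as drawn.

The structures show what each atom brings to these changes. In the diazo ketone, C5 carries one hydrogen and an acetyl group and is double-bonded to N9. N9 bears the formal positive charge and is double-bonded to the terminal N8, which bears the formal negative charge. In the alkene, the methylene end C6 is double-bonded to C7, and C7 carries a methyl group and a cyclopropyl group. Three atoms of the diazo ketone, C5, N9 and N8, thus meet two atoms of the alkene, C6 and C7.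

The labels fix the connection. The diazo carbon C5 joins the substituted alkene carbon C7, and the terminal nitrogen N8 joins the methylene end C6. The product closes a ring through C5, N9, N8, C6 and C7. The acetyl group stays on C5, the methyl and cyclopropyl groups stay on C7, and no bond of the three-membered ring stands among those that change. C5 and C7 are both stereocentres in the product as drawn. At the saddle point the reacting atoms form a ring of five atoms, and the acetyl carbonyl group is s-trans to the C5-N9 bond.

The height of that saddle point is the next question.

Energies are electronic, at B3LYP-D3(BJ)/def2-SVP; the barrier is counted from the complex of the two partners; each number in a solvent rests on single points at the gas-phase geometries and is set against the gas phase; 0.5 kcal/mol or less counts as about the same. The calculation gives this step a barrier of 23.8 kcal/mol in the gas phase. For acetonitrile, the conductor-like model raises the barrier by 0.1 kcal/mol; SMD lowers it by 0.5 kcal/mol: both count as about the same as in the gas phase. For toluene, the conductor-like model leaves the barrier unchanged to the tenth of a kcal/mol; SMD lowers it by 0.4 kcal/mol: both count as about the same as in the gas phase. Acetonitrile and toluene leave the barrier about where the other does, 0.1 kcal/mol apart, both in the conductor-like model.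

The charges are IAO charges. The labelled atoms are C5, N9 and N8 of the diazo unit and C6 and C7 of the alkene unit: C5-C7 and N8-C6 form, C5-N9 and C7-C6 drop to single bonds, and N9-N8 stays drawn double. The labelled atoms bear 0.30 e less charge, whatever its sign, at the transition state than at the reactant end of the path. Of every 100 steps computed alike whose labelled atoms bear over 0.10 e less charge, signs aside, at the transition state, acetonitrile in the conductor-like model lowers the barrier in 31, leaves it about the same in 38 and raises it in 31: this step is one of the 38 with about the same barrier; in SMD acetonitrile leaves this step's barrier about the same.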